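The bonds that have to be made in `CC(=O)[CH:1]=[N+:2]=[N-:4].c1ccc(CC[C:6]#[CH:9])cc1>>CC(=O)[C@@H:1]1[N:2]=[N:4][CH:9]=[C:6]1CCc1ccccc1` are C1-C6 and N4-C9. C1 carries the acetyl group and one hydrogen; N4 is the terminal nitrogen of the diazo unit, with N2 between it and C1. On the alkyne, C9 is the terminal carbon, bearing its hydrogen, and C6 bears the two-carbon chain that ends in the phenyl ring. No bond is drawn as breaking outright. C1-N2 drops to a single bond, and the triple bond C6-C9 ends as a double bond in the drawn product, where C1, N2, N4, C9 and C6 make up a five-membered ring. As drawn, from left to right, this step is a 1,3-dipolar cycloaddition of a diazo compound to an alkyne.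

The saddle point of this step and the minima on both sides were optimised at B3LYP-D3(BJ)/def2-SVP in the gas phase. At that saddle point the reacting atoms form a ring of five atoms, and the carbonyl group on C1 is s-trans. Three further levels enter as single points on those structures; nothing was reoptimised at any of them. What does going from the level of the geometry to each of these do to the barrier? How high does the barrier stand at each level? And how far does the product lie from the reactants at each? Unless the sentence names something else, read every energy as electronic energy at B3LYP-D3(BJ)/def2-SVP in the gas phase and every barrier as measured from the separated molecules.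

Begin with the change of basis set alone, under the same functional. In electronic energy in the gas phase, the change from B3LYP-D3(BJ)/def2-SVP to B3LYP-D3(BJ)/def2-TZVP//B3LYP-D3(BJ)/def2-SVP raises the barrier, counted from the separated molecules, by 4.2 kcal/mol. The next two levels exchange the functional as well as the basis set, and they are taken one after the other. In electronic energy in the gas phase, the change from B3LYP-D3(BJ)/def2-SVP to PBE0-D3(BJ)/def2-TZVP//B3LYP-D3(BJ)/def2-SVP raises the barrier, counted from the separated molecules, by 3.1 kcal/mol. The third functional comes next. In electronic energy in the gas phase, the change from B3LYP-D3(BJ)/def2-SVP to ωB97M-V/def2-TZVP//B3LYP-D3(BJ)/def2-SVP raises the barrier, counted from the separated molecules, by 4.9 kcal/mol. A shift is the difference between two levels for this one saddle point, and the barriers themselves remain to be stated. In the same order, with the level of the geometry at the head, keeping the structures of the saddle point and of the minima on both sides as B3LYP-D3(BJ)/def2-SVP gave them, the barrier in electronic energy above the separated molecules in the gas phase is 11.2 kcal/mol at B3LYP-D3(BJ)/def2-SVP, 15.4 kcal/mol at B3LYP-D3(BJ)/def2-TZVP, 14.3 kcal/mol at PBE0-D3(BJ)/def2-TZVP and 16.1 kcal/mol at ωB97M-V/def2-TZVP.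

Now the other end of the path: the drawn product against the two separated reactants. At the level of the geometry the step has a -49.9 kcal/mol reaction energy between the separate, relaxed molecules of the two sides, in electronic energy at B3LYP-D3(BJ)/def2-SVP in the gas phase. With the basis set exchanged, the calculation gives a -43.0 kcal/mol reaction energy between the separate, relaxed molecules of the two sides, in electronic energy at B3LYP-D3(BJ)/def2-TZVP//B3LYP-D3(BJ)/def2-SVP in the gas phase. The next single point comes to a -53.2 kcal/mol reaction energy between the separate, relaxed molecules of the two sides, in electronic energy at PBE0-D3(BJ)/def2-TZVP//B3LYP-D3(BJ)/def2-SVP in the gas phase. The remaining one stands at a -51.5 kcal/mol reaction energy between the separate, relaxed molecules of the two sides, in electronic energy at ωB97M-V/def2-TZVP//B3LYP-D3(BJ)/def2-SVP in the gas phase.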